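`[Pd+:2](<-[OH:6][B-:1]([c:5]1ccc(cc1)F)(O)O)([c:4]1nc2c(cc1CNc1ccc(C)cc1)cccc2)<-[P:3](c1ccccc1)(c1ccccc1)c1ccccc1`

Of the aryl groups in this complex, a quinolinyl ring sits on Pd2 through C4, and a fluorophenyl ring sits on B1 through C5, with its fluorine on the ring carbon opposite C5. The step is drawn here: `[Pd+:2](<-[OH:6][B-:1]([c:5]1ccc(cc1)F)(O)O)([c:4]1nc2c(cc1CNc1ccc(C)cc1)cccc2)<-[P:3](c1ccccc1)(c1ccccc1)c1ccccc1>>[Pd:2](<-[OH:6][B:1](O)O)([c:5]1ccc(cc1)F)([c:4]1c(CNc2ccc(C)cc2)cc2c(n1)cccc2)<-[P:3](c1ccccc1)(c1ccccc1)c1ccccc1`.

In the quinolinyl group, C4 stands between the ring nitrogen and a ring carbon that carries a methylene group, and this methylene leads to an amine nitrogen bearing a methyl-substituted phenyl ring. The phosphine is triphenylphosphine, bound through P3. Beside C5, B1 carries hydroxy groups, and one of their oxygens, O6, is also bound to Pd2, which places a bridge between the metal and boron. The drawing puts a positive charge on Pd2 and a negative charge on B1 at the start, and the end form carries neutral atoms at both centres. At the start C5 is bound to B1 and already reaches the fourth site on Pd2. What happens here is an aryl transfer from boron to palladium (a transmetalation). C5 leaves B1 for Pd2. O6 stays on Pd2 throughout, and B1 leaves the step holding only its oxygens.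

OrbMol v2 (a neural network potential) supplied both geometries and energies. The drawing leaves several matters open. How far has C5 travelled toward Pd2 at the saddle, and how far has its bond to B1 stretched? Which groups lie opposite each other on the metal at that point? Do the other bonds to Pd2 take part, and does B1 change its shape? What does the step cost in energy, and how far downhill does it end? This is a single step of the cycle, from a complex treated as already formed. The moving carbon comes first.

Pd2-C5 passes from 2.31 Å before the step to 2.14 Å in the transition state and to 2.04 Å after the step. Before the step C5-B1 is 1.65 Å, at the transition state 2.01 Å. Around Pd2, C5 faces P3 and O6 faces C4 in the transition state. At the transition state the angle C4-Pd2-O6 comes to 168°; it is 173° before the step and 171° after the step. The angle C5-Pd2-O6 moves from 68° through 77° in the transition structure to 95°. Pd2-P3 moves from 2.27 Å before the step to 2.32 Å at the transition state and to 2.37 Å after the step. Pd2-C4 passes from 1.97 Å before the step to 1.97 Å in the transition state and to 1.96 Å after the step. The potential imitates ωB97M-V with def2-TZVPD. The total of the angles between the oxygens at B1 reads 343° in the transition structure, against 329° before the step and 360° after the step.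

Barriers start from the starting minimum, in gas-phase electronic energy. The forward step has an 8.4 kcal/mol barrier. One initial conformer stands behind the barrier. Counted from the start, the final form is 10.2 kcal/mol lower. The end complex faces a return barrier of 18.6 kcal/mol.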